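The case is best approached from the drawn structures. In the reactant `[H]/N=C(/C)[O:8][CH:4]1C[CH2:2]1` a cyclopropane ring carries an oxygen substituent on one ring carbon, C4. That oxygen, O8, links C4 to the carbon of an imidate group, which bears a methyl group and an imine nitrogen with its own hydrogen. C4 also carries a single hydrogen, H4. Its ring neighbour C2 is a methylene carbon, and the third ring atom is a second methylene carbon joined to both.

The product `[H]/N=C(/C)[O+:8]=[C-:4]C[CH3:2]` is an open chain. The ring bond C4-C2 breaks. The bond C4-H4 breaks as well, and the new bond C2-H4 forms, so that C2 ends as a methyl carbon at the end of an ethyl chain. C4 is left with two neighbours only, O8 and the remaining methylene carbon, and is drawn with a formal negative charge next to a formally positive O8. In the drawn structures O8-C4 rises to a double bond. The imidate group is written identically on both sides of the arrow.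

The three reacting atoms C2, C4 and H4 make up a ring of three atoms at the transition state: the hydrogen passes between two carbons that are bonded to each other in the reactant. Three questions are then open. Does the path run through one stage or several? Where on it does the transition state lie? How high is the barrier, and what do the three bonds look like on either side of the top?

Two conventions are needed to follow the path. For the bonds, by bond order is meant the Wiberg bond order in the IAO basis. For the energies, barriers are counted from the minimum at the reactant end of the path; unless something else is named they are given in electronic energy, in the gas phase, at B3LYP-D3(BJ)/def2-SVP.

On the number of stages, the calculation finds that the path has a single stage.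

The place to look on the reactant side of the top is the triangle itself: how close H4 stands to C2, and what the two bonds at C4 retain. The calculation gives a point there: 23% into the stretch of the path in which the bonds change, the electronic energy at B3LYP-D3(BJ)/def2-SVP in the gas phase stands at 52.6 kcal/mol above the minimum at the reactant end of the path; C2-H4 is 1.65 Å long (bond order 0.12), C4-H4 is 1.15 Å long (0.80), C4-C2 is 1.88 Å long (0.75).

The next matter is the position of the top. According to the calculation, the transition state comes at 38% of the stretch of the path in which the bonds change. As a separate measure, judged by how far the bond changes have come, the transition state is central.

The height of this top is the quantity of main interest. On the geometry's own level the calculation gives a barrier of 60.1 kcal/mol in electronic energy above the minimum at the reactant end of the path at B3LYP-D3(BJ)/def2-SVP in the gas phase. A single-point evaluation on the same geometries gives a barrier of 59.6 kcal/mol in electronic energy above the minimum at the reactant end of the path at ωB97M-V/def2-TZVP//B3LYP-D3(BJ)/def2-SVP in the gas phase.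

How each of the three bonds is placed along the stretch can be stated individually. For the new bond to hydrogen, C2-H4 is half changed at 42% of the stretch of the path in which the bonds change. For the old one, C4-H4 is half changed at 41% of that stretch. For the ring bond, C4-C2 is half changed at 41% of that stretch.

What remains is the product side. There the points of attention are the distance of H4 from the carbon it has left, the separation of the two former ring neighbours, and the energy that the opened chain still holds. At a point on that side, 76% into the stretch of the path in which the bonds change, the electronic energy at B3LYP-D3(BJ)/def2-SVP in the gas phase stands at 46.5 kcal/mol above the minimum at the reactant end of the path; C2-H4 is 1.11 Å long (bond order 0.88), C4-H4 is 1.90 Å long (0.07), C4-C2 is 2.09 Å long (0.17).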